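`C(CCc1c2c([nH]c1)cccc2)C([N:8]([C@@H:5]1[CH2:4][CH2:3][CH2:1][CH2:7][C@H:2]1[NH2:6])C/C=C/c1ccccc1)=O`

Watch the ring of carbons C2-C7-C1-C3-C4-C5 in this molecule. `C(CCc1c2c([nH]c1)cccc2)C([N:8]([C@@H:5]1[CH2:4][CH2:3][CH2:1][CH2:7][C@H:2]1[NH2:6])C/C=C/c1ccccc1)=O` Its atom C2 carries the free amine N6, and the neighbouring C5 carries the amide nitrogen N8, which also bears a cinnamyl arm and an acyl chain ending in an indole. What does this ring do? The step is a cyclohexane ring passing out of its chair. How do you find the two nitrogens at the start? N6 on C2 is equatorial and N8 on C5 is equatorial in the starting chair. And where do the figures in front of you come from? The neural network potential OrbMol v2 produced energies and structures.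

The forecaster took the starting arrangement as the most comfortable one, with a small free amine beside a crowded tertiary amide nitrogen. The baseline was the parent ring, whose cost the forecaster traced mostly to torsional eclipsing, with the substituents only adjusting it. At the transition state, the forecaster reasoned, flattening across the C2-C5 bond pushed the two groups towards eclipsing each other (a mistake, as these trans groups would move apart and each eclipse a hydrogen), but the path could flatten away from that bond and pay only a little extra. In the twist-boat, the forecaster saw both groups sitting roughly pseudo-equatorial, with no full axial penalty. The forecaster still worried that the gauche relationship between N6 and N8 changed, that the amide plane tucked against the hydrogen on C5 had to adjust, and that a weak contact between the amine hydrogen and the amide oxygen was strained or partly lost. The floppy side chains, the forecaster judged, could relax and win back some of that cost. The forecaster therefore placed both the barrier and the end point slightly above the parent values.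

What did the calculation find? The ring begins as a chair and finishes as a twist-boat. The potential imitates ωB97M-V in def2-TZVPD. How far does the ring pucker along the way? The total pucker of the ring is 0.57 Å in the chair, 0.59 Å at the transition state and 0.79 Å in the twist-boat. Energies are gas-phase electronic energy, counted from the starting minimum. The climb costs a barrier of 11.6 kcal/mol. The barrier belongs to one initial conformer. The guess for the barrier, 11.5 kcal/mol, came out 0.1 kcal/mol too low. And the end point? The second minimum sits 6.3 kcal/mol above the first. On end minus start the forecaster said 6.5 kcal/mol, which is 0.2 kcal/mol too high. The twist-boat faces a return barrier of 5.3 kcal/mol. What of the ring's further travel? The step stops short of the inverted chair, which was not calculated.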